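`CC(=O)C1CC[C:2](=[O+:3][O-:8])CC1`

In the reactant as drawn, C2 is a member of a six-membered carbon ring, and its two neighbours in that ring are methylene groups. No hydrogen stands on C2. Outside the ring, C2 carries O3 by a double bond. O3 bears a formal plus charge and is joined to O8, which bears a formal minus charge. An acetyl group sits on the ring carbon across from C2.

The step is drawn as `CC(=O)C1CC[C:2](=[O+:3][O-:8])CC1>>CC(=O)[C@H]1CC[C@@:2]2(CC1)[O:3][O:8]2`. Which bonds have to change? The new bond C2-O8 forms, and C2-O3 drops to a single bond. The oxygen-oxygen bond stays, and both formal charges are gone on the right-hand side. The product carries a three-membered ring of one carbon and two oxygens, and that carbon is also a member of the six-membered ring. The step drawn here, read from left to right, is a closure of a carbonyl oxide to a dioxirane.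

Two questions are open: how high is the barrier, and how far does that number differ from level to level? The saddle point and the minima on both sides were optimised at B3LYP-D3(BJ)/def2-SVP, and every other level is a single point on those structures. The level is B3LYP-D3(BJ)/def2-SVP in the gas phase, the energies are given in electronic energy and a barrier is counted from the reactant at its lowest located minimum, unless something else is named.

What does the level of the optimisation itself give? The calculation finds a barrier of 23.5 kcal/mol above the reactant at its lowest located minimum, in electronic energy at B3LYP-D3(BJ)/def2-SVP in the gas phase. Across the whole step, the same level yields a reaction energy that comes to -20.4 kcal/mol between the reactant and the product, each at its lowest located minimum, in electronic energy at B3LYP-D3(BJ)/def2-SVP in the gas phase.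

What comes out with PBE0-D3(BJ)/def2-SVP? This single point gives a barrier of 25.2 kcal/mol above the reactant at its lowest located minimum, in electronic energy at PBE0-D3(BJ)/def2-SVP//B3LYP-D3(BJ)/def2-SVP in the gas phase. For the whole step it has a reaction energy that comes to -23.6 kcal/mol between the reactant and the product, each at its lowest located minimum, in electronic energy at PBE0-D3(BJ)/def2-SVP//B3LYP-D3(BJ)/def2-SVP in the gas phase. Going from B3LYP-D3(BJ)/def2-SVP to PBE0-D3(BJ)/def2-SVP//B3LYP-D3(BJ)/def2-SVP, in electronic energy in the gas phase, raises the barrier, counted from the reactant at its lowest located minimum, by 1.7 kcal/mol.

The basis set stays def2-SVP for one further name: what does ωB97X-D/def2-SVP give? Its single point comes to a barrier of 24.6 kcal/mol above the reactant at its lowest located minimum, in electronic energy at ωB97X-D/def2-SVP//B3LYP-D3(BJ)/def2-SVP in the gas phase. The whole step stands at a reaction energy that comes to -24.8 kcal/mol between the reactant and the product, each at its lowest located minimum, in electronic energy at ωB97X-D/def2-SVP//B3LYP-D3(BJ)/def2-SVP in the gas phase. Going from B3LYP-D3(BJ)/def2-SVP to ωB97X-D/def2-SVP//B3LYP-D3(BJ)/def2-SVP, in electronic energy in the gas phase, raises the barrier, counted from the reactant at its lowest located minimum, by 1.1 kcal/mol.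

And with the basis set changed, at ωB97X-D/6-311+G(d,p)? Now the saddle point lies at a barrier of 22.7 kcal/mol above the reactant at its lowest located minimum, in electronic energy at ωB97X-D/6-311+G(d,p)//B3LYP-D3(BJ)/def2-SVP in the gas phase. For the whole step there is a reaction energy that comes to -22.2 kcal/mol between the reactant and the product, each at its lowest located minimum, in electronic energy at ωB97X-D/6-311+G(d,p)//B3LYP-D3(BJ)/def2-SVP in the gas phase. Going from B3LYP-D3(BJ)/def2-SVP to ωB97X-D/6-311+G(d,p)//B3LYP-D3(BJ)/def2-SVP, in electronic energy in the gas phase, moves the barrier, counted from the reactant at its lowest located minimum, by 0.8 kcal/mol: the two values count as about the same.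

One level remains: what does M06-2X/6-311+G(d,p) give on these structures? Its single point yields a barrier of 22.8 kcal/mol above the reactant at its lowest located minimum, in electronic energy at M06-2X/6-311+G(d,p)//B3LYP-D3(BJ)/def2-SVP in the gas phase. The whole step comes out with a reaction energy that comes to -26.0 kcal/mol between the reactant and the product, each at its lowest located minimum, in electronic energy at M06-2X/6-311+G(d,p)//B3LYP-D3(BJ)/def2-SVP in the gas phase. Going from B3LYP-D3(BJ)/def2-SVP to M06-2X/6-311+G(d,p)//B3LYP-D3(BJ)/def2-SVP, in electronic energy in the gas phase, moves the barrier, counted from the reactant at its lowest located minimum, by 0.7 kcal/mol: the two values count as about the same.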